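The reactant `[CH3:6][CH2:8]/[C:4](C)=[N:2]/N` is a hydrazone. The imine carbon C4 bears a spectator methyl group and an ethyl group, which is made up of the methylene carbon C8 and the methyl carbon C6. The imine nitrogen N2 bears an amino group. In the product `[CH2:8]=[C:4](C)[N:2]([CH3:6])N` the methyl carbon C6 sits on N2. Setting the two drawings side by side, C6-N2 forms and C8-C6 breaks. C8-C4 rises to a double bond, and C4-N2 drops to a single bond. The four reacting atoms C6, C8, C4 and N2 form a ring of four atoms at the transition state.

What would one make of this from the drawings alone? The forecaster pictured the methyl group bridging C8 and N2 with poor overlap to the two atoms. It reasoned that the methyl group has no lone pair or pi system to help such a bridge. The forecaster argued that the amino group donates into N2 and should make N2 a poorer partner for a new bond. The barrier was therefore expected to be very high. Both partial bonds should be long, the forecaster thought, and the bond to nitrogen should be the shorter of the two since a single bond from carbon to nitrogen was thought to be shorter by nature than one between two carbons. The forecaster reasoned that the methyl group would have to detach in essence in order to reach nitrogen, so the breaking bond should be the more advanced one at the saddle point.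

The RGD1 data set reports no path followed from this saddle point at a DFT level; it assigned the saddle point to this reaction with a trained classifier. The saddle point and the energies are the set's: electronic energies at B3LYP-D3/TZVP in the gas phase, each side as the set optimised it. Ours, at B3LYP-D3(BJ)/def2-SVP on the set's geometries, are the bond orders (Wiberg, IAO basis) and the IAO charges.

The optimised saddle point has 2.23 Å for C6-N2 and 2.47 Å for C8-C6 at the transition state. For the new bond, the forecast of 2.05 Å for C6-N2 is 0.18 Å shorter than the calculated value. The forecast of 2.20 Å for C8-C6 is 0.27 Å shorter than the calculated value. The bond orders tell how strongly the methyl group is bound on each side: there is a C6-N2 bond order of 0.43 and a C8-C6 bond order of 0.42. As to the two changing bonds, the forecast that C8-C6 would be further along than C6-N2 at the transition state holds: C8-C6 is further along than C6-N2 at the transition state; by the shares of their change, 59% for C8-C6 and 42% for C6-N2. The three-atom frame shows a C8-C4 bond order of 1.40 and a C4-N2 bond order of 1.48. On where the saddle point stands between the two sides, the transition state is central.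

How high is the climb? The calculation finds an 89.3 kcal/mol barrier above the reactant. On that height, the blind forecast of 68.0 kcal/mol for the barrier lies 21.3 kcal/mol under the calculated value. The two sides differ by a reaction energy of 15.1 kcal/mol. For the way back there is a 74.2 kcal/mol reverse barrier above the product.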